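Start with what a forecaster could see: the two molecules, the ring they make, the bonds that change, the level and the medium. A barrier, a distance or an orbital energy was out of its sight.

The step as drawn is `CC[C:7](C)=[N+:6]=[N-:2].CCO[C:8]#[CH:3]>>CCO[C:8]1=[CH:3][N:2]=[N:6][C@:7]1(C)CC`. As drawn, from left to right, this step is a 1,3-dipolar cycloaddition of a diazo compound to an alkyne. Partner A is `CC[C:7](C)=[N+:6]=[N-:2]`, which bears N2, N6 and C7, and partner B is `[CH:3]#[C:8]OCC`, which bears C3 and C8.

Read the drawing the way you would read a sketch in a notebook. In partner A the carbon C7 carries a methyl group and an ethyl group, and it stands at the end of the chain C7, N6, N2. In partner B the ethoxy group sits on C8, and C3 is the open end of the alkyne with its one hydrogen. On the right of the arrow, C7-C8 and N2-C3 are the two new bonds. The ring that closes has five atoms: C7, C8, C3, N2 and N6. C7-N6 drops to a single bond. As drawn, the ring has a double bond between C8 and C3 and another between N2 and N6. The ethoxy group stays on C8, and C7 ends up with four different neighbours: the methyl group, the ethyl group, N6 and C8.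

The forecaster thought C7 the electron-rich end of the diazo group. The forecaster reasoned that the ethoxy group on C8 should make the alkyne electron-rich as well. It argued that two electron-rich partners should match poorly, and that the barrier should suffer for it. The forecaster mistakenly judged the pairing of C7 with the oxygen-bearing C8 to be the electronically less favourable one (the polarities in fact match, as C8 is the more electrophilic end of the alkyne), and so it expected that pairing to cost more. It expected C7-C8 to be the slightly shorter of the two forming bonds. The forecaster reasoned that a stiff alkyne should keep both distances long, and it expected a central transition state.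

Now to the calculation. The path runs in one stage, with a single imaginary frequency of 416i cm-1. Of the stretching of the two forming bonds in the imaginary mode, C7-C8 makes up 62%, and of the stretching of the two forming bonds in the imaginary mode, N2-C3 makes up 38%.

Turning to the orbitals of the two molecules, the calculation places the HOMO of partner A at -5.4 eV at B3LYP-D3(BJ)/def2-SVP and the HOMO of partner B at -6.5 eV at B3LYP-D3(BJ)/def2-SVP. The gap from the HOMO of partner A to the LUMO of partner B at B3LYP-D3(BJ)/def2-SVP, 6.7 eV, is larger than the gap from the HOMO of partner B to the LUMO of partner A at B3LYP-D3(BJ)/def2-SVP, 5.5 eV.

One convention for the energies comes in here: barriers are counted from the complex of the two partners; unless something else is named they are given in electronic energy, in the gas phase, at ωB97X-D/def2-TZVP//B3LYP-D3(BJ)/def2-SVP. How high is the climb? Keeping the structures of the saddle point and of the minima on both sides as B3LYP-D3(BJ)/def2-SVP gave them, the barrier in electronic energy above the complex of the two partners in the gas phase is 12.3 kcal/mol at B3LYP-D3(BJ)/def2-SVP, 11.3 kcal/mol at B3LYP-D3(BJ)/6-31G(d), 11.3 kcal/mol at PBE0-D3(BJ)/def2-SVP, 14.6 kcal/mol at ωB97X-D/def2-SVP and 16.1 kcal/mol at ωB97X-D/def2-TZVP. The blind forecast of 22.0 kcal/mol for the barrier in electronic energy above the complex of the two partners at ωB97X-D/def2-TZVP//B3LYP-D3(BJ)/def2-SVP in the gas phase was 5.9 kcal/mol too high. For the whole ring closure, the calculation has a reaction energy of -63.8 kcal/mol in electronic energy between the minima at the two ends of the path at ωB97X-D/def2-TZVP//B3LYP-D3(BJ)/def2-SVP in the gas phase.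

Next come the distances across which the ring is being made. At the carbon end, the calculation finds a C7-C8 distance of 2.23 Å at the transition state. The forecast of 2.25 Å for C7-C8 was 0.02 Å too long, which counts as a hit. At the nitrogen end, the computed structure has an N2-C3 distance of 2.44 Å. The forecast of 2.40 Å for N2-C3 was 0.04 Å too short, which counts as a hit. For scale, the ring itself carries a C7-C8 distance of 1.50 Å at the product end of the path and an N2-C3 distance of 1.42 Å.

What remains is how far the bonds have come. By bond order is meant the Wiberg bond order in the IAO basis, by charge the IAO charge, at B3LYP-D3(BJ)/def2-SVP. The forming pair shows a C7-C8 bond order of 0.27 at the transition state and an N2-C3 bond order of 0.22. The old framework keeps a C7-N6 bond order of 1.29, a C8-C3 bond order of 2.50 and an N6-N2 bond order of 2.30. C7-C8 has made 27% of its change in bond order, and N2-C3 has made 19% of its change in bond order. On average the two forming bonds stand at 23% of their change in bond order, alongside a synchronicity of 0.82 at the transition state. The blind forecast that the transition state would be central does not hold: the transition state is early.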